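Start with the drawing. The substrate is `C[C@]1(C2OCCO2)COC1=O`, a four-membered lactone. With numbers on the reacting atoms it is `C[C@:9]1(C2OCCO2)[CH2:8][O:3][C:6]1=O`. C9 is a ring carbon with no hydrogen on it: it carries a methyl group and a dioxolane ring, and it is joined to the carbonyl carbon C6 and to the methylene carbon C8. The dioxolane ring is attached through its carbon between the two oxygens. C8 carries only hydrogens and is joined to the ring oxygen O3, and O3 links back to C6. The ester group of the ring is C6 with its carbonyl oxygen and O3.

This ring can fall apart into two fragments in two ways. The first is the loss of a ketene: `C[C@:9]1(C2OCCO2)[CH2:8][O:3][C:6]1=O>>C[C:9](C1OCCO1)=[C:6]=O.[CH2:8]=[O:3]`. C9-C8 and O3-C6 break, C9-C6 rises to a double bond and C8-O3 rises to a double bond. Out come the ketene `C[C:9](=[C:6]=O)C1OCCO1`, which keeps the methyl group and the dioxolane ring on C9, and formaldehyde, `C=O`. The second is the loss of carbon dioxide: `C[C@@:9]1(C2OCCO2)[CH2:8][O:3][C:6]1=O>>C[C:9](C1OCCO1)=[CH2:8].O=[C:6]=[O:3]`. The lactone in this drawing is the mirror image of the one above, but either enantiomer can take either path. Here C9-C6 and C8-O3 break, C9-C8 rises to a double bond and O3-C6 rises to a double bond. Out come the alkene `[CH2:8]=[C:9](C)C1OCCO1`, with the same two groups on C9, and carbon dioxide, `O=C=O`. Each of the four ring bonds breaks on one path and ends up as a double bond on the other.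

Someone with only these structures would weigh the bonds and the products. The forecaster reasoned that C8-O3 would be a polarised and weakened alkyl-oxygen bond. The forecaster judged, probably wrongly, that the ester oxygens could take up electron density from the breaking C9-C6 bond, whose electrons in the usual picture go to the new alkene. Carbon dioxide should be as stable a small molecule as one can form. The forecaster argued that O3-C6 would be the stronger carbon-oxygen bond of the two. It mistakenly reasoned that C9-C8 would have no neighbouring carbonyl to help it, though C9 is joined directly to the carbonyl carbon C6. It thought that the ketene would be a costly product and formaldehyde a poor partner beside carbon dioxide. The forecaster expected that the loss of carbon dioxide path would have the lower barrier, and it guessed a size for the gap.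

For the energies that come next, energies are given in electronic energy at ωB97M-V/def2-TZVP//B3LYP-D3(BJ)/def2-SVP in the gas phase, unless something else is named, and a barrier is counted from the reactant at its lowest located minimum. As to the two paths, the blind forecast that the loss of carbon dioxide path would have the lower barrier holds: the barrier in electronic energy above the reactant at its lowest located minimum at ωB97M-V/def2-TZVP//B3LYP-D3(BJ)/def2-SVP in the gas phase on the loss of a ketene path, 63.2 kcal/mol, is higher than that on the loss of carbon dioxide path, 45.3 kcal/mol. The blind forecast of 11.0 kcal/mol for the gap by which the loss of carbon dioxide path would lie below the other, both barriers taken in electronic energy above the reactant at its lowest located minimum at ωB97M-V/def2-TZVP//B3LYP-D3(BJ)/def2-SVP in the gas phase, came out 6.9 kcal/mol too small.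

Now each path at its transition state. For the bonds that come up here, by bond order is meant the Wiberg bond order in the IAO basis, at B3LYP-D3(BJ)/def2-SVP. On the ketene path, the two ring bonds that break are the ones to watch. C9-C8 has covered 65% of the way to its product bond order at the transition state of the loss of a ketene path, and O3-C6 has covered 71% of the way to its product bond order. Turn to the carbon dioxide path and watch its own pair of breaking bonds. C9-C6 has covered 46% of the way to its product bond order at the transition state of the loss of carbon dioxide path, and C8-O3 has covered 72% of the way to its product bond order. At the transition state of the loss of carbon dioxide path, C8-O3 is further along than C9-C6.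

Put the two paths side by side. The loss of carbon dioxide path is favoured over the loss of a ketene path, of the paths computed. In the calculation, the barrier in electronic energy above the reactant at its lowest located minimum at ωB97M-V/def2-TZVP//B3LYP-D3(BJ)/def2-SVP in the gas phase of the loss of carbon dioxide path lies 17.9 kcal/mol below that of the loss of a ketene path.

Now the products, taken on their own. The reaction energy in electronic energy between the separate, relaxed molecules of the two sides at ωB97M-V/def2-TZVP//B3LYP-D3(BJ)/def2-SVP in the gas phase on the loss of carbon dioxide path, -8.5 kcal/mol, is lower than that on the loss of a ketene path, 40.5 kcal/mol.

How far along its path does each saddle point stand? The mean share of their change in bond order that the two breaking bonds have made at the transition state of the loss of a ketene path, 68%, is larger than that at the transition state of the loss of carbon dioxide path, 59%. The transition state of the loss of a ketene path is late, and the transition state of the loss of carbon dioxide path is central. Next comes how evenly each saddle point shares out its bond changes. The synchronicity at the transition state of the loss of a ketene path, 0.96, is larger than that at the transition state of the loss of carbon dioxide path, 0.77.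

For a final look, the pair of barriers can be read again from the method that built the geometries, where the barrier in electronic energy above the reactant at its lowest located minimum at B3LYP-D3(BJ)/def2-SVP in the gas phase on the loss of a ketene path, 59.8 kcal/mol, is higher than that on the loss of carbon dioxide path, 41.8 kcal/mol.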